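The forecaster could see the structures, the bonds that change, the level, the medium and what was asked, and it could see no number of the calculation. The step as drawn is `C[C@@H:3]1[CH:1]=[C:7](c2ccccn2)[CH2:4][S:5]1(=O)=O>>C/[CH:3]=[CH:1]\[C:7](c1ccccn1)=[CH2:4].O=[S:5]=O`. As drawn, from left to right, this step is a cheletropic loss of sulfur dioxide from a 3-sulfolene to a diene. The reactant is a five-membered ring made of S5, C3, C1, C7 and C4. S5 carries two oxygen atoms and is bonded to C3 and C4. C3 carries a methyl group and one hydrogen, C4 is a methylene carbon, and C1 and C7 are joined by the ring double bond. C7 also carries a pyridyl group, attached through the ring carbon next to the pyridine nitrogen. The product side shows an open chain of four carbons, C3, C1, C7 and C4, with the methyl group still on C3 and the pyridyl group still on C7, beside a free molecule of sulfur dioxide. Set against each other, the two sides show that C3-S5 and C4-S5 break. C3-C1 rises to a double bond, C7-C4 rises to a double bond, and C1-C7 drops to a single bond.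

The forecaster pictured a single motion in which both carbon-sulfur bonds would stretch at once. It reasoned that the ring double bond would redistribute into the conjugated diene during that motion. The forecaster reasoned that the methyl group would make C3 a secondary carbon. A bond to such a carbon should tolerate the character developing as it lengthens, and it should stretch the further of the two. The forecaster reasoned that C4-S5 would trail at a primary carbon bearing no substituent. The pyridyl group on C7 was expected to stay conjugated through the change and to stabilise the developing diene. The forecaster argued that this would lower the barrier. Both bonds should be stretched at the saddle point with the carbon framework only partly flattened. The forecaster concluded that the transition state would stand near the middle of the path. It inferred a definite figure for each stretched bond and for the barrier.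

The geometry comes next, starting from the ring before any bond has stretched. The ring carries a C3-S5 distance of 1.86 Å at the reactant end of the path and a C4-S5 distance of 1.83 Å. The computed saddle point shows a C3-S5 distance of 2.50 Å at the transition state. The forecast of 2.45 Å for C3-S5 was 0.05 Å too short, which counts as a hit. The partner bond stands at a C4-S5 distance of 2.22 Å. The forecast of 2.25 Å for C4-S5 was 0.03 Å too long, which counts as a hit. C4-S5 at the transition state, 2.22 Å, is shorter than C3-S5, 2.50 Å.

How much bonding remains at that point is the next question. Bond orders are Wiberg bond orders in the IAO basis and charges are IAO charges, at B3LYP-D3(BJ)/def2-SVP. The two breaking bonds stand at a bond order of 0.24 for C3-S5 at the transition state and a bond order of 0.40 for C4-S5. The carbon framework has a bond order of 1.44 for C3-C1, a bond order of 1.31 for C7-C4 and a bond order of 1.41 for C1-C7. C3-S5 has covered 66% of the way to its product bond order, and C4-S5 has covered 48% of the way to its product bond order. On average the two breaking bonds stand at 57% of their change in bond order, and the calculation assigns a synchronicity of 0.84 at the transition state. The blind forecast that the transition state would be central holds: this is a central transition state.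

Charge shifts across the same stretch of the path. The path leads from S5 with a charge of 1.90 e at the reactant end of the path to S5 with a charge of 1.49 e at the transition state. One ring carbon goes from C3 with a charge of -0.28 e at the reactant end of the path to C3 with a charge of -0.13 e at the transition state. The other ring carbon goes from C4 with a charge of -0.44 e at the reactant end of the path to C4 with a charge of -0.33 e at the transition state.

What remains is the height of the climb. The level is ωB97M-V/def2-TZVP//B3LYP-D3(BJ)/def2-SVP in the gas phase and the energies are given in free energy (harmonic, 1 M), unless something else is named; a barrier is counted from the reactant at its lowest located minimum. Between the two sides of the step, the calculation arrives at a reaction energy of 6.5 kcal/mol in free energy (harmonic, 1 M) between the separate, relaxed molecules of the two sides at ωB97M-V/def2-TZVP//B3LYP-D3(BJ)/def2-SVP in the gas phase. The barrier is the remaining quantity to set down. On the geometries optimised at B3LYP-D3(BJ)/def2-SVP, the saddle point's and those of the minima on both sides, the barrier in free energy (harmonic, 1 M) above the reactant at its lowest located minimum in the gas phase comes to 21.5 kcal/mol at B3LYP-D3(BJ)/def2-SVP, 30.5 kcal/mol at M06-2X/6-311+G(d,p), 32.5 kcal/mol at M06-2X/6-31G(d), 29.4 kcal/mol at PBE0-D3(BJ)/def2-SVP and 36.1 kcal/mol at ωB97M-V/def2-TZVP. The blind forecast of 31.0 kcal/mol for the barrier in free energy (harmonic, 1 M) above the reactant at its lowest located minimum at ωB97M-V/def2-TZVP//B3LYP-D3(BJ)/def2-SVP in the gas phase was 5.1 kcal/mol too low.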